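Bonds to make and break, by label, in `C[CH:7]([C:5](O)=[O:8])[CH:3](O)[OH:1]>>O[CH:3]=[O:1].C[CH:7]=[C:5](O)[OH:8]`: O8-H1 to make, O1-H1 and C3-C7 to break. The steps of one class all share one pattern of changing bonds between the same elements; in this step a hydrogen-oxygen bond forms, a carbon-carbon bond breaks, a hydrogen-oxygen bond breaks, a carbon-carbon single bond becomes a double bond, a carbon-oxygen single bond becomes a double bond and a carbon-oxygen double bond becomes a single bond; the members are steps that start from one molecule, taken from two public data sets and computed anew. The class takes in which changing bonds share an atom and leaves out all else in a structure; in size the members go up to 10 non-hydrogen atoms.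

The reactant is a carboxylic acid with a branched chain. C7 carries a methyl group, one hydrogen, the carboxyl carbon C5 and C3. C3 carries two hydroxyl groups and one hydrogen; O1 is the oxygen of one of those hydroxyl groups, and H1 is its hydrogen. C5 carries the carbonyl oxygen O8 and a hydroxyl group. C3-O1 rises to a double bond, C7-C5 rises to a double bond, and C5-O8 drops to a single bond. At the saddle point the reacting atoms form a ring of six atoms: H1, O1, C3, C7, C5 and O8. Two molecules come out of the step. One is formic acid, where C3 now bears the carbonyl oxygen O1, a hydroxyl group and a hydrogen. The other is an alkene with two hydroxyl groups on one carbon: C7 now bears a methyl group and a hydrogen at the new double bond, and C5 bears two hydroxyl groups, one of them O8 with the former H1 on it.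

Barriers from the minimum at the reactant end of the path, in electronic energy, in the gas phase, on geometries optimised at B3LYP-D3(BJ)/def2-SVP. From B3LYP-D3(BJ)/def2-SVP to ωB97M-V/def2-TZVP this step's barrier goes from 34.5 kcal/mol to 40.0 kcal/mol: by +5.5 kcal/mol. Among the 36 steps of its class computed alike the median move is +6.0 kcal/mol; between +4.0 kcal/mol and +7.6 kcal/mol lie eight of ten: this step lies inside that span. The barrier at ωB97M-V/def2-TZVP of a next step computed alike is estimated by its barrier at B3LYP-D3(BJ)/def2-SVP with the class's median added, give or take 2.0 kcal/mol: the sum lay that near in eight of ten or more of the steps counted. With nothing added this step's barriers at B3LYP-D3(BJ)/def2-SVP and at ωB97M-V/def2-TZVP lie 5.5 kcal/mol apart; the class's median added gives a sum of 40.5 kcal/mol, 0.5 kcal/mol away: within the allowance. This step is itself among the 36 steps counted.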